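`CO[C:3](=O)[C@@:4]1(C)[CH:8]=[CH:2][CH:1]=[C:5]1OC(C)C>>CO[C:3](=O)[C@@H:8]1[C:4](C)=[C:5](OC(C)C)[CH:1]=[CH:2]1`

`CO[C:3](=O)[C@:4]1(C)[CH:8]=[CH:2][CH:1]=[C:5]1COC(C)=O>>CO[C:3](=O)[C@H:8]1[C:4](C)=[C:5](COC(C)=O)[CH:1]=[CH:2]1`

Each of the two reactions drawn here, read from left to right, is a [1,5]-sigmatropic shift of an acyl group around a cyclopentadiene ring.

What stays the same in both: the ring, the ester group and the bond changes. The isopropoxy member and the acetoxymethyl member each start from a cyclopentadiene, a five-membered carbon ring with two ring double bonds. The saturated ring carbon is C4, which carries a methyl group and a methyl ester attached through the ester carbon C3. Going round the ring: C4, C8, C2, C1, C5 and back to C4, with double bonds between C8 and C2 and between C1 and C5. In both reactions C3-C8 forms and C3-C4 breaks, so the ester group ends up on C8, a ring neighbour of C4. Inside the ring, C4-C5 rises to a double bond, C2-C1 rises to a double bond, C8-C2 drops to a single bond, and C1-C5 drops to a single bond.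

The one thing changed is the group on C5. In the isopropoxy member it is an isopropoxy group, tied to the ring through its oxygen. In the acetoxymethyl member it is an acetoxymethyl group, tied through its methylene carbon, whose oxygen carries an acetyl unit. C5 is part of neither C3-C8 nor C3-C4: it sits next to C4, and two bonds from C8 by way of C4. The products are again cyclopentadienes, now with C8 as the saturated ring carbon, bearing the ester group and a hydrogen. C4 keeps its methyl group and is doubly bonded to C5, which still bears its group, and the other ring double bond lies between C1 and C2.

The level B3LYP-D3(BJ)/def2-SVP and the gas phase apply to every barrier here; which barrier is the lower is said only for gaps over 1.0 kcal/mol; both kinds of energy rest on the geometries computed at B3LYP-D3(BJ)/def2-SVP, and the harmonic frequencies are computed there too; the two barriers have the same kind of zero: the reactant at its lowest located minimum; the free energies are for 298.15 K, each molecule taken as an ideal gas at 1 atm.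

In electronic energy, the isopropoxy member has a barrier of 29.6 kcal/mol and the acetoxymethyl member one of 27.4 kcal/mol: the two lie 2.2 kcal/mol apart, and the acetoxymethyl member has the lower barrier.

In free energy the calculation gives 28.9 kcal/mol for the isopropoxy member and 26.8 kcal/mol for the acetoxymethyl member; the gap is 2.1 kcal/mol, and the lower barrier is the acetoxymethyl member's.

From electronic energy to free energy the isopropoxy member's barrier moves by -0.7 kcal/mol and the acetoxymethyl member's by -0.6 kcal/mol; with its sign, as the acetoxymethyl member's barrier less the isopropoxy member's, the gap reads -2.2 kcal/mol and then -2.1 kcal/mol: a move of 0.1 kcal/mol.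

Taking the counted pairs of the class together, 155 pairs of 129 reactions, a single barrier moves by a median of 0.6 kcal/mol, the gap of a pair by a median of 0.5 kcal/mol, signs left aside; eight of ten gaps stay within 1.0 kcal/mol; among the 65 pairs with a called gap in electronic energy the order is the same in free energy for 55, the other way round for none and too close to call for 10; this pair is one of those counted.

Where a further pair of the class comes in, take the gap in electronic energy as the estimate of the gap in free energy, usually to within 1.0 kcal/mol; a barrier by itself moves by 0.6 kcal/mol in the median, more than a gap (0.5 kcal/mol) but less than twice as far; none of these numbers says how accurate the harmonic treatment is.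

With 0.1 kcal/mol, the move of this pair's gap lies within the allowance of 1.0 kcal/mol; the order of the two holds, with the acetoxymethyl member the lower in electronic energy as in free energy.

How often such an estimate holds was counted on some computed cases of the class; for further cases it may hold less often.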